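We start where the forecaster started, with the structures on our board: `CC[C:1]#[N+:5][CH2-:6].C1CO[CH:3]=[CH:9]C1>>CC[C:1]1=[N:5][CH2:6][C@H:9]2CCCO[C@@H:3]12`. As drawn, from left to right, this step is a 1,3-dipolar cycloaddition of a nitrile ylide to an alkene. Partner A is `[CH2-:6][N+:5]#[C:1]CC`, which bears C1, N5 and C6, and partner B is `[CH:9]1=[CH:3]OCCC1`, which bears C3 and C9.

The forecaster's first thought was that partner A should be a strongly nucleophilic dipole. It reasoned that C6 would carry the carbanion-like electron density. It reasoned that C1 would be the carbene-like electrophilic end, which is probably a mistake, as in a simple nitrile ylide that carbon is usually the nucleophilic end. Partner B should be electron rich as well. Its nucleophilic character should sit on C9, the carbon remote from oxygen. The oxygen-bearing C3 should be the relatively electron-poor end. On its view of C1, the forecaster concluded that the drawn pairing of C6 with C9 and of C1 with C3 would be electronically mismatched. That supposed mismatch should raise the barrier. The forecaster thought that the intrinsic reactivity of a nitrile ylide should still keep that climb in check. For the two contacts, the forecaster reasoned that C1 reaching toward C3 would be the only favourable donor-acceptor pairing, a mistake on its own terms, since it had cast both carbons as acceptors. That contact should be the more advanced of the two. The C6-C9 contact should stay long, between two electron-rich centres. The forecaster concluded that the transition state would be central, with one contact well developed and the other long.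

Let us read the drawing once more before we go on. Partner B is a six-membered ring holding one oxygen. The product keeps that ring and gains a five-membered ring fused to it. Two bonds form, C1-C3 and C6-C9, and C3-C9 drops to a single bond while C1-N5 drops from a triple to a double bond. So we have three questions for the calculation: how long are the two contacts, where does the saddle point sit on the path, and how high is the climb?

Geometry comes first. The optimised structure has C1-C3 at 2.30 Å at the transition state, and the forecast of 2.25 Å for C1-C3 was 0.05 Å too short, which counts as a hit. At the other end of partner A we read C6-C9 at 2.53 Å, and the forecast of 2.60 Å for C6-C9 was 0.07 Å too long, which counts as a hit. C6-C9 at the transition state, 2.53 Å, is longer than C1-C3, 2.30 Å. For scale, the product end of the path has C1-C3 at 1.53 Å at the product end of the path and C6-C9 at 1.54 Å.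

Next we turn from distances to bonding. Bond orders are Wiberg bond orders in the IAO basis and charges are IAO charges, at B3LYP-D3(BJ)/def2-SVP. The saddle point carries C1-C3 with a bond order of 0.27 at the transition state and C6-C9 with a bond order of 0.25. The two bonds of the old framework stand at C3-C9 with a bond order of 1.58 and C6-N5 with a bond order of 1.41. C1-C3 stands at 28% of its change in bond order, and C6-C9 stands at 25% of its change in bond order. On average the two forming bonds stand at 26% of their change in bond order. C1-C3 and C6-C9 are about equally far along at the transition state. The path has a single stage. Where on the path does that place the saddle point? The blind forecast that the transition state would be central does not hold: the transition state is early.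

That leaves the energies. Unless something else is named, an energy here is an electronic energy with zero-point energy at ωB97M-V/def2-TZVP on geometries from B3LYP-D3(BJ)/def2-SVP in the gas phase and a barrier is counted from the complex of the two partners. The orbitals of the two partners go on the board beside each other. Partner A has the HOMO of partner A at -5.3 eV at B3LYP-D3(BJ)/def2-SVP and the LUMO of partner A at -0.1 eV at B3LYP-D3(BJ)/def2-SVP. Partner B has the HOMO of partner B at -5.9 eV at B3LYP-D3(BJ)/def2-SVP and the LUMO of partner B at 0.8 eV at B3LYP-D3(BJ)/def2-SVP. The gap from the HOMO of partner B to the LUMO of partner A at B3LYP-D3(BJ)/def2-SVP, 5.8 eV, is smaller than the gap from the HOMO of partner A to the LUMO of partner B at B3LYP-D3(BJ)/def2-SVP, 6.1 eV. The whole step comes with a -63.6 kcal/mol reaction energy in electronic energy with zero-point energy between the minima at the two ends of the path at ωB97M-V/def2-TZVP//B3LYP-D3(BJ)/def2-SVP in the gas phase. Reaching the saddle point asks for work on each partner. The electronic distortion energy of partner B at B3LYP-D3(BJ)/def2-SVP in the gas phase, 6.6 kcal/mol, is smaller than that of partner A, 13.8 kcal/mol. Their contact brings an electronic interaction energy of -11.8 kcal/mol between the two distorted partners at the transition state at B3LYP-D3(BJ)/def2-SVP in the gas phase. The first height on the board is an 8.5 kcal/mol barrier in electronic energy above the separated molecules at B3LYP-D3(BJ)/def2-SVP in the gas phase. The height we want is a 16.8 kcal/mol barrier in electronic energy with zero-point energy above the complex of the two partners at ωB97M-V/def2-TZVP//B3LYP-D3(BJ)/def2-SVP in the gas phase, and the blind forecast of 14.0 kcal/mol for the barrier in electronic energy with zero-point energy above the complex of the two partners at ωB97M-V/def2-TZVP//B3LYP-D3(BJ)/def2-SVP in the gas phase was 2.8 kcal/mol too low.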